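`O=[C:6]1[CH2:5][C:7](c2ccc(Br)cc2)=[CH:9][CH2:8][O:3]1`

A para-bromophenyl group sits on C7, flanked in the ring by the methylene carbon C5 and the alkene carbon C9, in the reaction `O=[C:6]1[CH2:5][C:7](c2ccc(Br)cc2)=[CH:9][CH2:8][O:3]1>>O=[C:6]=[O:3].Brc1ccc([C:7](=[CH2:5])[CH:9]=[CH2:8])cc1`. The step drawn here, read from left to right, is a retro-hetero-Diels-Alder loss of carbon dioxide from a 3,6-dihydro-2-pyranone to a diene.

The reactant is a six-membered ring of five carbons and one oxygen, read round as O3, C6, C5, C7, C9, C8 and back to O3. C6 is the carbonyl carbon of a cyclic ester: it carries an exocyclic oxygen by a double bond, the ring oxygen O3 by a single bond, and the methylene carbon C5. C5 bears two hydrogens and links C6 to C7. C7 bears no hydrogen; its substituent is the aryl ring, whose bromine stands para to the point of attachment, and a double bond joins it to C9. C9 bears one hydrogen. C8 is a second methylene carbon, bonded to C9 and to O3. No bond of the aryl ring changes, and the carbon-bromine bond stays as drawn.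

Two bonds of the ring break. C5-C6 breaks, which parts the carbonyl carbon from C5, and C8-O3 breaks, which parts the ester oxygen from C8. C5-C7 rises to a double bond. C9-C8 rises to a double bond. O3-C6 rises to a double bond. C7-C9 drops to a single bond. The new molecules are carbon dioxide `O=[C:6]=[O:3]`, in which C6 carries two double bonds to oxygen, and the open-chain diene `[CH2:8]=[CH:9][C:7](=[CH2:5])c1ccc(Br)cc1`, with methylene ends at C5 and C8 and the para-bromophenyl group on C7.

Gas phase, electronic energies, barriers from the reactant at its lowest located minimum; the geometries come from B3LYP-D3(BJ)/def2-SVP. This step's barrier reads 38.1 kcal/mol at B3LYP/def2-SVP and 36.7 kcal/mol at B3LYP-D3(BJ)/def2-SVP, a move by -1.4 kcal/mol. Over 476 steps of the class, computed alike, that change has a median of -1.0 kcal/mol; its middle eight tenths run from -1.7 kcal/mol to -0.1 kcal/mol: this step lies inside that span. In eight of ten or more of these steps the class's median, added to the barrier at B3LYP/def2-SVP, gave the barrier at B3LYP-D3(BJ)/def2-SVP to within 0.9 kcal/mol: on a next step of the class computed alike allow for that much. On this step itself 38.1 kcal/mol with the median added gives 37.1 kcal/mol, 0.4 kcal/mol from the 36.7 kcal/mol at B3LYP-D3(BJ)/def2-SVP: within that allowance.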